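`[BH3-:7][NH3+:3].C/[N:4]=[CH:9]/c1cccc(F)c1>>[BH2:7][NH2:3].C[NH:4][CH2:9]c1cccc(F)c1`

`[BH3-:7][NH3+:3].C/[CH:9]=[N:4]/C>>[BH2:7][NH2:3].C[CH2:9][NH:4]C`

One class holds both reactions shown: taken from left to right as drawn, either one is a transfer of two hydrogens from an amine borane to an imine.

Both reactions share their boron end. The 3-fluorophenyl member and the methyl member each have the same amine borane on the left-hand side, with B7 bonded to N3, and the same aminoborane on the right-hand side, where B7 and N3 each carry two hydrogens in place of three. Next to the amine borane on the left stands an imine, with a double bond between C9 and N4 and a methyl group on N4; next to the aminoborane on the right stands a secondary amine. Reading across the arrow, the right-hand side has two bonds that the left-hand side lacks, H3-N4 and H7-C9. Two bonds are gone, H3-N3 and B7-H7. C9-N4 drops to a single bond. One group is changed, the group on C9. In the 3-fluorophenyl member it is a benzene ring with fluorine meta to the ring carbon bonded to C9; in the methyl member it is a methyl group. On both sides of each reaction this group stands directly on C9, an atom whose bonds change, and the fluorine of the ring stands further off.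

The level B3LYP-D3(BJ)/def2-SVP and the gas phase are common to the four reaction energies; the four numbers rest on the structures optimised at B3LYP-D3(BJ)/def2-SVP, on which the harmonic frequencies are computed at the same level; which member has the lower, that is the more negative, reaction energy is said only for differences above 1.0 kcal/mol; both reaction energies are defined alike: the difference between the separate, relaxed molecules of the two sides, with the left-hand side subtracted; the conditions behind a free energy are an ideal gas at 1 atm for each molecule, and 298.15 K.

The 3-fluorophenyl member's reaction energy in electronic energy amounts to -24.0 kcal/mol, the methyl member's to -26.5 kcal/mol; the two differ by 2.5 kcal/mol, with the methyl member the lower.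

In free energy, -22.4 kcal/mol is computed as the reaction energy of the 3-fluorophenyl member, -24.5 kcal/mol as that of the methyl member; the difference comes to 2.1 kcal/mol, and the lower value belongs to the methyl member.

The difference, the methyl member's reaction energy less the 3-fluorophenyl member's, is what a formal exchange would cost or give: the methyl member's reaction forwards together with the 3-fluorophenyl member's backwards.

The step from electronic energy to free energy changes the reaction energy of the 3-fluorophenyl member by +1.6 kcal/mol and that of the methyl member by +2.0 kcal/mol; the difference between the two changes by 0.4 kcal/mol, from -2.5 kcal/mol to -2.1 kcal/mol.

Within the class (151 counted pairs from 125 reactions), 0.4 kcal/mol is the median size of a difference's change, 2.0 kcal/mol that of a reaction energy's shift; in eight pairs out of ten the change is 0.8 kcal/mol or less; a lower member can be named in electronic energy in 95 pairs: in free energy the same member is lower in 83, the other in none, and the call is too close in 12; that count includes this pair.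

For a pair of the class that was not counted, take the difference in free energy to be its value in electronic energy: within 0.8 kcal/mol of that value eight times out of ten; the ranking is kept in 83 of 95 ranked pairs; one reaction energy alone shifts by 2.0 kcal/mol in the median, at least double the 0.4 kcal/mol of a difference; whether the harmonic treatment is right in itself, these counts do not say.

Carried over unchanged, this pair's difference would be off by 0.4 kcal/mol, within the 0.8 kcal/mol allowed; and the methyl member keeps the lower reaction energy from electronic energy to free energy.

How often such an estimate holds was counted on some computed cases of the class; for further cases it may hold less often.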